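`C[CH:7]=[N+:3]=[N-:9].C/[CH:4]=[N:2]/C`

Which bonds have to be made and broken between C7, N9, C4 and N2? Read them off the reaction as drawn: `C[CH:7]=[N+:3]=[N-:9].C/[CH:4]=[N:2]/C>>C[C@@H:7]1[N:3]=[N:9][N:2](C)[C@H:4]1C`. The step drawn here, read from left to right, is a 1,3-dipolar cycloaddition of a diazo compound to an imine. On the left you have two molecules. The diazo compound is a chain of C7, N3 and N9, with a formal plus charge on N3 and a formal minus charge on N9; C7 carries a methyl group and a hydrogen. The imine has a double bond between C4 and N2; C4 carries a methyl group and a hydrogen, and N2 carries a methyl group. What is new on the right? C7-C4 forms, and N9-N2 forms. And what is gone? No bond breaks as drawn: C7-N3 drops to a single bond, and C4-N2 drops to a single bond. The product is one neutral molecule, a five-membered ring of C7, N3, N9, N2 and C4, with a double bond between N3 and N9. Both C7 and C4 are stereocentres there, each with a methyl group and a hydrogen. One set of geometries, optimised at B3LYP-D3(BJ)/def2-SVP, serves both levels; electronic energies in the gas phase are used throughout; each reaction energy is taken between the separate, relaxed molecules of the two sides. This step's reaction energy reads -28.3 kcal/mol at B3LYP-D3(BJ)/def2-SVP and -22.7 kcal/mol at B3LYP-D3(BJ)/def2-TZVP, a shift of +5.6 kcal/mol. For this class (68 counted steps), the median shift is +6.8 kcal/mol and eight of ten fall between +5.6 kcal/mol and +8.4 kcal/mol; this step is among those counted and lies at the lower end of that span. As to a further step of the class, the reaction energy at B3LYP-D3(BJ)/def2-TZVP is estimated as the one at B3LYP-D3(BJ)/def2-SVP plus 6.8 kcal/mol, usually to within 1.6 kcal/mol, that span's farthest reach from its median; such a margin covers the move from one level to the other and says nothing of the error left at the second. Applied to this step, the rule turns -28.3 kcal/mol into -21.5 kcal/mol (plus 6.8 kcal/mol), against -22.7 kcal/mol at B3LYP-D3(BJ)/def2-TZVP; the two values lie 1.2 kcal/mol apart, inside the margin.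

How often such an estimate holds was counted on some computed cases of the class; for further cases it may hold less often.

B3LYP-D3(BJ)/def2-TZVP puts this step's reaction energy too high: on the same geometries ωB97M-V/def2-TZVP gives -31.2 kcal/mol.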